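Let us begin with what the forecaster could see: the structures, the bonds that change, the level, the medium and the question asked. It could see no number of the calculation. We put the step on the board as drawn: `Oc1c(O)c(-c2cc[c:4]([O-:9])cc2)c2c(c1Cl)CCNCC2.C[CH2:1][Br:7]>>C[CH2:1][O:9][c:4]1ccc(-c2c(O)c(O)c(Cl)c3c2CCNCC3)cc1.[Br-:7]`. As drawn, from left to right, this step is a displacement of halide from an alkyl halide by an aryloxide.

On the left, O9 carries the formal negative charge and is bonded to C4 of a benzene ring. That ring is joined to a second benzene ring bearing two hydroxyl groups and a chlorine. The second ring is fused to a seven-membered ring holding a nitrogen. In the bromoethane, C1 is the methylene carbon, bonded to Br7 and to a methyl group. On the right, O9-C1 forms and C1-Br7 breaks, and bromide stands alone.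

The forecaster pictured O9 attacking C1 from the side opposite Br7. The forecaster reasoned that the negative charge would spread into the ring. It reasoned that this oxygen would be less reactive than a small alkoxide. It expected the methyl group on C1 to add to the barrier. The forecaster assumed that soft motions lost at the transition state would add to the barrier in free energy. The forecaster reasoned that the strong new carbon-oxygen bond and the stable bromide would make the step exothermic. It judged that the transition state should be somewhat early to central. It expected C1-Br7 to be stretched there and O9-C1 to stay well above its final length. It guessed one value for the barrier and one distance for each of the two changing bonds.

Now we turn to the calculation. Trained on ωB97M-V/def2-TZVPD data, the neural network potential OrbMol v2 supplied geometries and energies; only one starting conformer was followed. Unless the sentence names something else, read every energy as free energy (low modes after Grimme, 1 atm) from OrbMol v2 in the gas phase and every barrier as measured from the complex of the two partners.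

How high is the step? The calculation finds a barrier of 14.7 kcal/mol; the blind forecast of 15.0 kcal/mol for the barrier was 0.3 kcal/mol too high, which counts as a hit.

What does the saddle point look like? Around C1, the atoms O9 and Br7 make an angle O9-C1-Br7 of 167° at the transition state. By bond order is meant the Wiberg bond order from GFN2-xTB, by charge the GFN2-xTB charge, on the potential's geometries. The two changing bonds carry an O9-C1 bond order of 0.32 at the transition state and a C1-Br7 bond order of 0.53. Between the oxygen and its ring we read an O9-C4 bond order of 1.34. Turning to the two partners, the substrate has given up charge at the transition state, and the bromoethane has taken up charge at the transition state.

Last come the distances. For the bond that breaks we write a C1-Br7 distance of 1.98 Å at the reactant end of the path beside a C1-Br7 distance of 2.41 Å at the transition state. The forecast of 2.35 Å for C1-Br7 was 0.06 Å too short, which counts as a hit. On the oxygen side of C1 we note an O9-C1 distance of 1.44 Å at the product end of the path beside an O9-C1 distance of 2.08 Å at the transition state. The forecast of 2.00 Å for O9-C1 was 0.08 Å too short, which counts as a hit.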